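`CC[C@H:6](C(C)C)[C:4](=O)[CH:5]=[N+:9]=[N-:7]`

Start with what the drawing fixes. C4 is a carbonyl carbon with C6 on one side and C5 on the other. C6 carries an ethyl group, an isopropyl group and one hydrogen, and it is a stereocentre. C5 carries one hydrogen and the diazo unit of N9 and N7, with N9 as the atom bonded to C5.

The reaction as drawn is `CC[C@H:6](C(C)C)[C:4](=O)[CH:5]=[N+:9]=[N-:7]>>CC[C@H:6](C(C)C)[CH:5]=[C:4]=O.[N:9]#[N:7]`.

As drawn, from left to right, this step is a Wolff rearrangement.

What must change can be read from the two sides. C6-C5 forms, while C6-C4 and C5-N9 break. C4-C5 rises to a double bond, and N9 and N7 leave as dinitrogen.

The drawing gives no height for the barrier, so what could be expected from it? The forecaster reasoned that a branched carbon should migrate more readily than a methyl group. The forecaster argued that the C5-N9 bond should be stabilised by the neighbouring carbonyl group and that it would have to be largely broken during the shift. The forecaster reasoned that the nitrogen-nitrogen triple bond would be extremely stable and that landing directly in a closed-shell product should make the step clearly downhill.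

Before any height can be trusted, one must ask which energy is meant. What follows is electronic energy at ωB97M-V/def2-TZVP on geometries from B3LYP-D3(BJ)/def2-SVP in the gas phase wherever nothing else is named, with each barrier counted from the reactant at its lowest located minimum. On that footing the calculation finds a 31.7 kcal/mol barrier in electronic energy above the reactant at its lowest located minimum at ωB97M-V/def2-TZVP//B3LYP-D3(BJ)/def2-SVP in the gas phase. The blind forecast of 27.0 kcal/mol for the barrier in electronic energy above the reactant at its lowest located minimum at ωB97M-V/def2-TZVP//B3LYP-D3(BJ)/def2-SVP in the gas phase came out 4.7 kcal/mol too low.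

Is that the whole answer? The nuclei vibrate, so the next question concerns that motion. With it the saddle point has a 28.1 kcal/mol barrier in electronic energy with zero-point energy above the reactant at its lowest located minimum at ωB97M-V/def2-TZVP//B3LYP-D3(BJ)/def2-SVP in the gas phase. Enthalpy brings a 28.7 kcal/mol barrier in enthalpy above the reactant at its lowest located minimum at ωB97M-V/def2-TZVP//B3LYP-D3(BJ)/def2-SVP in the gas phase. Free energy brings a 27.3 kcal/mol barrier in free energy (harmonic, 1 atm) above the reactant at its lowest located minimum at ωB97M-V/def2-TZVP//B3LYP-D3(BJ)/def2-SVP in the gas phase.

The soft vibrations need a closer look. The treatment of low modes after Grimme gives each vibration an entropy between that of a harmonic oscillator and that of a free rotor, the softer the vibration the closer to the rotor, while zero-point energy and enthalpy stay harmonic. This treatment yields a 27.5 kcal/mol barrier in free energy (low modes after Grimme, 1 M) above the reactant at its lowest located minimum at ωB97M-V/def2-TZVP//B3LYP-D3(BJ)/def2-SVP in the gas phase.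

How much hangs on the method itself? On the geometries optimised at B3LYP-D3(BJ)/def2-SVP, the saddle point's and those of the minima on both sides, the barrier in electronic energy above the reactant at its lowest located minimum in the gas phase comes to 41.9 kcal/mol at B3LYP-D3(BJ)/def2-SVP, 34.7 kcal/mol at M06-2X/6-311+G(d,p), 38.4 kcal/mol at M06-2X/6-31G(d), 35.6 kcal/mol at M06-2X/def2-TZVP and 31.7 kcal/mol at ωB97M-V/def2-TZVP. Taken against the geometry's own level, going from B3LYP-D3(BJ)/def2-SVP to M06-2X/def2-TZVP//B3LYP-D3(BJ)/def2-SVP, in electronic energy in the gas phase, lowers the barrier, counted from the reactant at its lowest located minimum, by 6.3 kcal/mol.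

And what of a surrounding medium? Going from the gas phase to the SMD (solvation model based on density) continuum model of acetonitrile at B3LYP-D3(BJ)/def2-SVP, in electronic energy, moves the barrier, counted from the reactant at its lowest located minimum, by 0.1 kcal/mol, which counts as about the same.

Where does the step lead? The path has a reaction energy in electronic energy between the minima at the two ends of the path at ωB97M-V/def2-TZVP//B3LYP-D3(BJ)/def2-SVP in the gas phase that comes to -32.2 kcal/mol. The blind forecast of -22.0 kcal/mol for the reaction energy in electronic energy between the separate, relaxed molecules of the two sides at ωB97M-V/def2-TZVP//B3LYP-D3(BJ)/def2-SVP in the gas phase came out 12.7 kcal/mol too high.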